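`COc1cccc(/[C:8](=[CH:7]/[CH:2]=[N:3]/C)[CH3:6])c1`

The methyl carbon C6 sits on C8, and C8 also bears the methoxyphenyl ring. C8 is double-bonded to C7, and C2 is double-bonded to N3. C7 and C2 each carry one hydrogen, and N3 at the far end of the chain carries a methyl group. The step as drawn is `COc1cccc(/[C:8](=[CH:7]/[CH:2]=[N:3]/C)[CH3:6])c1>>COc1cccc([C:8](/[CH:7]=[CH:2]\[NH:3]C)=[CH2:6])c1`.

As drawn, from left to right, this step is a [1,5] sigmatropic shift of hydrogen from a methyl group, cis to the imine carbon and facing the lone pair of nitrogen, to the nitrogen of a 1-azadiene, giving a dienamine.

Which bonds change? H6 moves from C6 to N3: H6-N3 forms and H6-C6 breaks. Along the chain, C6-C8 rises to a double bond and C7-C2 rises to a double bond. C8-C7 drops to a single bond, and C2-N3 drops to a single bond.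

What should the transfer cost? The forecaster reasoned that nitrogen at the chain end would lower the climb somewhat against an all-carbon chain. It expected the lone pair to assist the approaching hydrogen. It thought the electronegative end would polarize the transition state. It judged that the demand of folding the chain would remain.

Where should the step end? The forecaster thought the change from imine to enamine would be uphill. It reasoned that trading an internal alkene for a terminal methylene would cost more. It expected the nitrogen lone pair of the product to delocalize into the diene. It concluded that the product would lie above the reactant.

How high is the climb? What follows is electronic energy at ωB97M-V/def2-TZVP on geometries from B3LYP-D3(BJ)/def2-SVP in the gas phase, with each barrier counted from the reactant at its lowest located minimum, wherever nothing else is named. For this shift the calculation gives a 29.9 kcal/mol barrier at ωB97M-V/def2-TZVP//B3LYP-D3(BJ)/def2-SVP in the gas phase, in electronic energy, above the reactant at its lowest located minimum. The blind forecast of 32.0 kcal/mol for the barrier in electronic energy above the reactant at its lowest located minimum at ωB97M-V/def2-TZVP//B3LYP-D3(BJ)/def2-SVP in the gas phase proved 2.1 kcal/mol too high.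

From which minimum is it counted? The path has a reactant end of its own, and from there the count comes to a 27.9 kcal/mol barrier at ωB97M-V/def2-TZVP//B3LYP-D3(BJ)/def2-SVP in the gas phase, in electronic energy, above the minimum at the reactant end of the path.

What does the level of theory do? With the saddle point and the minima on both sides kept as optimised at B3LYP-D3(BJ)/def2-SVP, the barrier in electronic energy above the reactant at its lowest located minimum in the gas phase comes to 25.8 kcal/mol at B3LYP-D3(BJ)/def2-SVP, 28.9 kcal/mol at ωB97X-D/6-311+G(d,p), 26.7 kcal/mol at ωB97X-D/def2-SVP and 29.9 kcal/mol at ωB97M-V/def2-TZVP. The shifts against the level of the geometries come next. With B3LYP-D3(BJ)/def2-SVP as the reference, ωB97X-D/6-311+G(d,p)//B3LYP-D3(BJ)/def2-SVP gives a barrier, counted from the reactant at its lowest located minimum, that is 3.1 kcal/mol higher, in electronic energy in the gas phase. In the same comparison, with B3LYP-D3(BJ)/def2-SVP as the reference, ωB97X-D/def2-SVP//B3LYP-D3(BJ)/def2-SVP moves the barrier, counted from the reactant at its lowest located minimum, by no more than 0.9 kcal/mol, in electronic energy in the gas phase: the two values count as about the same.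

What does a surrounding medium do? The barrier, counted from the reactant at its lowest located minimum, rises by 1.2 kcal/mol on the way from the gas phase into a conductor-like polarizable continuum model of acetonitrile, at B3LYP-D3(BJ)/def2-SVP, in electronic energy, and the barrier, counted from the reactant at its lowest located minimum, rises by 1.1 kcal/mol on the way from the gas phase into the SMD (solvation model based on density) continuum model of acetonitrile, at B3LYP-D3(BJ)/def2-SVP, in electronic energy. A second solvent comes last. The barrier, counted from the reactant at its lowest located minimum, moves by 0.7 kcal/mol on the way from the gas phase into a conductor-like polarizable continuum model of toluene, at B3LYP-D3(BJ)/def2-SVP, in electronic energy: the two values count as about the same. The barrier, counted from the reactant at its lowest located minimum, moves by 0.2 kcal/mol on the way from the gas phase into the SMD (solvation model based on density) continuum model of toluene, at B3LYP-D3(BJ)/def2-SVP, in electronic energy: the two values count as about the same.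

Where does the step lead? The dienamine comes with a 3.7 kcal/mol reaction energy at ωB97M-V/def2-TZVP//B3LYP-D3(BJ)/def2-SVP in the gas phase, in electronic energy, between the reactant and the product, each at its lowest located minimum. The blind forecast of 6.0 kcal/mol for the reaction energy in electronic energy between the reactant and the product, each at its lowest located minimum at ωB97M-V/def2-TZVP//B3LYP-D3(BJ)/def2-SVP in the gas phase proved 2.3 kcal/mol too high. The path shows a 2.4 kcal/mol reaction energy at ωB97M-V/def2-TZVP//B3LYP-D3(BJ)/def2-SVP in the gas phase, in electronic energy, between the minima at the two ends of the path. The geometry's own level gives a 2.8 kcal/mol reaction energy at B3LYP-D3(BJ)/def2-SVP in the gas phase, in electronic energy, between the minima at the two ends of the path.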